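Let us read the changing bonds straight off the drawing: `[OH:8][CH2:7][OH:4].C[C:9](N)=[O:1]>>[OH:4][CH:7]=[O:8].C[CH:9](N)[OH:1]`. We have methanediol and acetamide on the left, formic acid and the amino alcohol of acetamide on the right. Two hydrogens leave the diol and land on the carbonyl group of the amide: C7-H7 breaks, O8-H8 breaks, H7-C9 forms, H8-O1 forms. For the two molecules, at either end of the path the molecules lie side by side in one complex.

The IAO charges on the named atoms, at B3LYP-D3(BJ)/def2-SVP, in e, each at the reactant end of the path, at the transition state and at the product end: H7 0.11, 0.06, 0.09; C7 0.16, 0.29, 0.42; O8 -0.55, -0.53, -0.47; H8 0.34, 0.33, 0.34; O1 -0.50, -0.50, -0.53; C9 0.44, 0.37, 0.21; O4 -0.54, -0.53, -0.45.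

C7 is the only carbon of the diol, the one that carries both hydroxyl groups and H7, and among the named atoms C7 has become more positive by 0.13 e on the way to the transition state, more than any other. Of the whole shift in charge on the named atoms the larger part lies after the transition state.

Bond by bond, the Wiberg order (IAO basis, at B3LYP-D3(BJ)/def2-SVP) at the reactant end of the path, the transition state, the product end: H7-C9 0.00, 0.40, 0.92; H8-O1 0.12, 0.55, 0.79; C7-H7 0.93, 0.51, 0.00; O8-H8 0.74, 0.32, 0.08; C7-O8 1.06, 1.34, 1.73; C7-O4 0.91, 0.98, 1.22; C9-O1 1.62, 1.20, 0.94.

H8 is the hydroxyl hydrogen that crosses to the carbonyl oxygen O1 of the amide, and H7 is the hydrogen on the diol carbon that crosses to the carbonyl carbon C9, the atom that bears the methyl group and the amino group. For these transfers we find that among the bonds that form or break the one furthest along at the transition state is H8-O1, which forms, at 65% of its change in bond order; the one least far along is H7-C9, which forms, at 44%. The synchronicity at the transition state is 0.88: it is counted only over the bonds that form or break (H7-C9, H8-O1, C7-H7 and O8-H8), not over those that only change their order, and 1 would mean that all of them have gone through the same share of their change in bond order.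

At C7 three of the changing bonds meet, one to hydrogen and two to the oxygens. Added up over the changing bonds that end at one atom, the Wiberg orders at the reactant end of the path, at the transition state and at the product end come to: C7 (C7-H7, C7-O8 and C7-O4): 2.90, 2.83, 2.95, at the transition state neither lowest nor highest by as much as 0.10.

For the passage of H7 and H8 from the diol to the amide the calculation gives a barrier in electronic energy above the separated molecules at ωB97M-V/def2-TZVP//B3LYP-D3(BJ)/def2-SVP in the gas phase that comes to 34.5 kcal/mol.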